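The azide chain in `c1c[c:7]([N:4]=[N+:3]=[N-:8])[n:9]cc1C1CC1` hangs on C7, and C7 is bonded directly to the ring nitrogen N9. A cyclopropyl group sits on the ring carbon across from C7, well away from the azide in the drawing. The whole change as drawn is `c1c[c:7]([N:4]=[N+:3]=[N-:8])[n:9]cc1C1CC1>>c1c[c:7]2[n:4][n:3][n:8][n:9]2cc1C1CC1`. The step drawn here, read from left to right, is an azide-tetrazole ring closure.

What has to happen? One bond has to form, N9-N8, and none is drawn as breaking. The product `c1cc2nnnn2cc1C1CC1` has a five-membered ring fused to the six-membered one.

What could be said from the structures alone? The forecaster reasoned that the terminal azide nitrogen N8 would have to reach the lone pair of N9. It argued that the pyridine ring would reduce the electron density N9 can donate and slightly raise the barrier. The cyclopropyl group should act as a spectator and lower the barrier only marginally. The forecaster expected the forming bond at the transition state to be long, beyond a normal single bond and within bonding range. It thought the compact planar array would tighten that distance a little.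

Those are expectations, so what is the actual gap between the two nitrogens? The optimised transition state has N9-N8 measuring 1.98 Å at the transition state, set against N9-N8 measuring 1.35 Å at the product end of the path. The blind forecast of 1.95 Å for N9-N8 at the transition state came out 0.03 Å too short, which counts as a hit.

A distance alone leaves open how much bonding is present. Here the charges are IAO charges and the bond orders are of Wiberg's kind, in the IAO basis, at B3LYP-D3(BJ)/def2-SVP. The same structure has an N9-N8 bond order of 0.45 at the transition state, beside a C7-N4 bond order of 1.17 and an N3-N8 bond order of 2.08. N9-N8 has made 37% of its change in bond order, and this is an early transition state. Does the path pass through anything on the way? Along the path the bonds change in one stage.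

How high is the climb to that structure? For the energies, unless something else is named, an energy here is an electronic energy at ωB97M-V/def2-TZVP on geometries from B3LYP-D3(BJ)/def2-SVP in the gas phase, and a barrier is counted from the minimum at the reactant end of the path. For this step the calculation gives a barrier in electronic energy above the minimum at the reactant end of the path at ωB97M-V/def2-TZVP//B3LYP-D3(BJ)/def2-SVP in the gas phase that comes to 20.2 kcal/mol. The blind forecast of 22.0 kcal/mol for the barrier in electronic energy above the minimum at the reactant end of the path at ωB97M-V/def2-TZVP//B3LYP-D3(BJ)/def2-SVP in the gas phase came out 1.8 kcal/mol too high, which counts as a hit.

One question remains: where does the step end? The path finishes with a -4.6 kcal/mol reaction energy in electronic energy between the minima at the two ends of the path at ωB97M-V/def2-TZVP//B3LYP-D3(BJ)/def2-SVP in the gas phase.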